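`N#C[C:9]([CH:5]=[CH2:3])=[CH2:1].C[C:2](C1CC1)=[S:4]>>C[C@:2]1(C2CC2)[CH2:3][CH:5]=[C:9](C#N)[CH2:1][S:4]1`

`Br[C:9]([CH:5]=[CH2:3])=[CH2:1].C[C:2](C1CC1)=[S:4]>>C[C@@:2]1(C2CC2)[CH2:3][CH:5]=[C:9](Br)[CH2:1][S:4]1`

As drawn, from left to right, either reaction is a hetero-Diels-Alder reaction of a diene with a thiocarbonyl compound.

The single change between the two structures is the group on C9: a cyano group in the cyano member, a bromine atom in the bromo member. Each diene is a chain of four carbons, running C1, C9, C5, C3, with double bonds at C9-C1 and C3-C5. C1 and C3 are its methylene ends, C5 bears one hydrogen, and C9 is an inner carbon. The partner is one thiocarbonyl compound in both members: C2 carries a methyl group and a cyclopropyl group and is double-bonded to S4. In both reactions two bonds form, C3-C2 and C1-S4, and no atom or group leaves. C2-S4, C3-C5 and C9-C1 each drop to a single bond, and C5-C9 rises to a double bond. The changed group stands on an atom that forms neither new bond, directly next to C1, which bonds to S4. Each product is a ring of six atoms, in the sequence S4, C2, C3, C5, C9, C1, with sulfur as its one heteroatom. C2 keeps its methyl and cyclopropyl groups as a ring carbon bonded to S4, and the cyano group or bromine atom remains on C9, at the ring's double bond.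

Two barriers that lie 1.0 kcal/mol or less apart count as too close to call; each structure is optimised at B3LYP-D3(BJ)/def2-SVP, and the harmonic frequencies are computed on it at the same level; the numbers compared are barriers at B3LYP-D3(BJ)/def2-SVP in the gas phase; both members' barriers are counted from the separated molecules; 298.15 K and 1 atm, ideal gas, are the conditions of the free energies; the free energy, unlike the electronic energy, counts that two separate molecules give up free motion to reach one saddle point. The barriers in electronic energy are 8.1 kcal/mol for the cyano member and 9.4 kcal/mol for the bromo member, a gap of 1.3 kcal/mol with the cyano member as the lower. For the cyano member the barrier in free energy is 22.7 kcal/mol, for the bromo member it is 24.2 kcal/mol: the cyano member has the lower barrier, by 1.5 kcal/mol. Going from electronic energy to free energy, the barrier of the cyano member moves by +14.6 kcal/mol, that of the bromo member by +14.8 kcal/mol; with its sign, as the bromo member's barrier less the cyano member's, the gap reads +1.3 kcal/mol and then +1.5 kcal/mol: a move of 0.2 kcal/mol. For the 80 pairs counted in this class, which 107 reactions make up, the same change of the kind of energy moves a barrier by 14.8 kcal/mol in the median and a pair's gap by 0.2 kcal/mol, sizes without sign; eight of ten gaps move by 0.6 kcal/mol or less; of the 57 pairs with a called gap in electronic energy the order is the same in free energy for 54, the other way round for none and too close to call for 3; this pair is one of those counted. As for a further pair of this class, the estimate of the gap in free energy is the gap in electronic energy, to within 0.6 kcal/mol in eight cases of ten; a single barrier is another matter: its median move, 14.8 kcal/mol, is at least twice the gap's, 0.2 kcal/mol; these numbers are on the change of the kind of energy alone, not on how true the harmonic treatment is. This pair's own move of the gap, 0.2 kcal/mol, lies within the 0.6 kcal/mol that covers eight cases of ten; the order of the two holds, with the cyano member the lower in electronic energy as in free energy.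

How often such an estimate holds was counted on some computed cases of the class; for further cases it may hold less often.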